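Seeing `[n:6]1c2c(ccc1)nc(n(c2=O)-c1ccc(cc1)C(F)(F)F)C.N(C([CH2:3][Cl:4])=O)C>>n1(c(C)nc2c(c1=O)[n+:6](ccc2)[CH2:3]C(NC)=O)-c1ccc(cc1)C(F)(F)F.[Cl-:4]`, the forecaster reasoned that two neutral partners would become a charge-separated pair. What happens here is an SN2 attack on an alkyl halide by the ring nitrogen of a pyridine-type ring. The forecaster pictured N6 coming in behind the leaving chloride at C3. Nothing around the partners would stabilise the new charges, so the forecaster expected that separation to cost energy.

Two effects should help. The forecaster reasoned that the amide carbonyl next to C3 would make that carbon more reactive than a simple alkyl chloride. Its low-lying acceptor orbital should mix with the breaking bond. The amide hydrogen might also lean toward the departing chloride, and that should lower the barrier noticeably.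

Then the other side of the ledger. The forecaster judged N6 a poor nucleophile. The forecaster reasoned that the fused electron-poor pyrimidinone and the aryl group with its trifluoromethyl substituent would draw density away from N6. Some repulsion from the nearby lactam carbonyl should also hinder the approach. The forecaster expected the two partners to bind well before reacting, and that should raise the barrier too. The forecaster judged the balance of these effects as one figure for the barrier.

For the geometry, the forecaster expected C3-Cl4 to be stretched well beyond its normal length. To the forecaster, that bond would have to stretch far before the separating charges gained enough attraction. The forecaster thought the activated carbon and the leaning amide hydrogen would keep that stretch in check. The forecaster also reasoned that N6 would have to come in close because it is weakly nucleophilic. The forming N6-C3 bond should stay somewhat longer than its final value.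

Now to the calculation. The origin of both geometries and energies is OrbMol v2, which is a neural network potential. Barriers count from the partners' complex, in gas-phase electronic energy, except where stated. This step has a 36.1 kcal/mol barrier, and the blind forecast of 28.0 kcal/mol for the barrier came out 8.1 kcal/mol too low. The barrier belongs to one initial conformer.

The charges and the Wiberg bond orders are those of GFN2-xTB. The saddle point carries an N6-C3 bond order of 0.49 at the transition state and a C3-Cl4 bond order of 0.36.

On the breaking side, the optimised structures have C3-Cl4 of length 1.79 Å at the start of the path and C3-Cl4 measuring 2.44 Å in the transition state. The forecast of 2.40 Å for C3-Cl4 came out 0.04 Å too short.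

The forming side shows N6-C3 at 1.48 Å at the product end of the path and N6-C3 measuring 1.86 Å in the transition state. The forecast of 1.98 Å for N6-C3 turned out 0.12 Å too long. The potential aims to copy ωB97M-V in def2-TZVPD.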